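Notes to self on this cycloaddition, starting from the drawings. The first molecule, `C[C:6]#[N+:7][O-:8]`, is a chain of three reacting atoms: C6 carries a methyl group and is triply bonded to N7, N7 has the formal positive charge, and O8 at the end has the formal negative one. The second molecule, `C/[CH:4]=[CH:9]\Cl`, is an alkene with a methyl group on C4 and a chlorine on C9, both on the same side of the double bond. In the product `C[C:6]1=[N:7][O:8][C@@H:4](C)[C@H:9]1Cl` a five-membered ring is drawn, with the chlorine-bearing carbon next to C6 and the methyl-bearing carbon next to O8.

Bookkeeping of the bonds: C6-C9 forms and O8-C4 forms. The triple bond C6-N7 drops to a double bond, and the double bond C9-C4 drops to a single bond. At the saddle point the reacting atoms form a ring of five atoms.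

The saddle point and the minima on both sides were optimised at B3LYP-D3(BJ)/def2-SVP in the gas phase; every other level is a single point on those geometries. What do I want to remember? How high is the barrier at the geometry's own level, and what does each of the other two levels make of it? Convention for everything below: unless something else is named, an energy here is an electronic energy at B3LYP-D3(BJ)/def2-SVP in the gas phase, and a barrier is counted from the separated molecules.

For the geometry's own level the calculation gives a barrier in electronic energy above the separated molecules at B3LYP-D3(BJ)/def2-SVP in the gas phase that comes to 10.6 kcal/mol. The energy change across the step is a reaction energy of -43.0 kcal/mol in electronic energy between the separate, relaxed molecules of the two sides at B3LYP-D3(BJ)/def2-SVP in the gas phase.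

Next level, with its own basis set. The single points yield a barrier in electronic energy above the separated molecules at PBE0-D3(BJ)/def2-TZVP//B3LYP-D3(BJ)/def2-SVP in the gas phase that comes to 13.4 kcal/mol. As for the shift, set against B3LYP-D3(BJ)/def2-SVP, PBE0-D3(BJ)/def2-TZVP//B3LYP-D3(BJ)/def2-SVP raises the barrier, counted from the separated molecules, by 2.8 kcal/mol, both in electronic energy in the gas phase. Alongside it stands a reaction energy of -46.4 kcal/mol in electronic energy between the separate, relaxed molecules of the two sides at PBE0-D3(BJ)/def2-TZVP//B3LYP-D3(BJ)/def2-SVP in the gas phase.

Third level, same geometries again. Here I get a barrier in electronic energy above the separated molecules at ωB97X-D/def2-TZVP//B3LYP-D3(BJ)/def2-SVP in the gas phase that comes to 17.9 kcal/mol, and with it a reaction energy of -44.1 kcal/mol in electronic energy between the separate, relaxed molecules of the two sides at ωB97X-D/def2-TZVP//B3LYP-D3(BJ)/def2-SVP in the gas phase. Set against B3LYP-D3(BJ)/def2-SVP, ωB97X-D/def2-TZVP//B3LYP-D3(BJ)/def2-SVP raises the barrier, counted from the separated molecules, by 7.3 kcal/mol, both in electronic energy in the gas phase.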